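Before anything is assumed, what does the drawing show? It shows `CC[CH:1]=[N+:5]=[N-:4].C[C:9]#[C:8]C1OCCO1>>CC[C@H:1]1[N:5]=[N:4][C:9](C)=[C:8]1C1OCCO1`. C1 carries an ethyl group and one hydrogen, and it is joined to N5, which is joined in turn to the terminal N4. N5 bears a formal positive charge and N4 a formal negative one. C8 and C9 are linked by a triple bond. C9 carries a methyl group, while C8 carries a dioxolane ring, attached through the ring carbon that sits between the two oxygens.

As drawn, from left to right, this step is a 1,3-dipolar cycloaddition of a diazo compound to an alkyne.

Partner A is `CC[CH:1]=[N+:5]=[N-:4]`, which bears C1, N4 and N5, and partner B is `C[C:9]#[C:8]C1OCCO1`, which bears C8 and C9.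

Which bonds must change? Two bonds have to form: C1-C8 and N4-C9. C1-N5 drops to a single bond, and C8-C9 stands as a double bond in the product. The new ring has five atoms: C1, N5, N4, C9 and C8. The ethyl, methyl and dioxolane groups all stay where they are.

The forecaster reasoned that C1 would be the nucleophilic end of partner A and that N4 would bond poorly until C1 had committed. It reasoned, probably mistakenly, that C8 would be the more electrophilic alkyne carbon, since the dioxolane ring should withdraw through its two oxygens while the methyl group on C9 should donate; in the usual picture, both effects make C9 the more electrophilic one. The forecaster concluded that C1-C8 would be the bond further along. The forecaster expected a clearly shorter C1-C8 and a longer N4-C9. The forecaster argued that the substituents on both alkyne carbons would add a cost for bending the alkyne.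

A claim like that needs geometry, so how long are the two contacts at the saddle point? The optimised structure has lengths of 2.28 Å for C1-C8 and 2.35 Å for N4-C9 at the transition state. The forecast of 2.25 Å for C1-C8 turned out 0.03 Å too short, which counts as a hit. The forecast of 2.55 Å for N4-C9 turned out 0.20 Å too long.

How far do these contacts still have to travel? In the ring they settle at a C1-C8 distance of 1.50 Å at the product end of the path and an N4-C9 distance of 1.44 Å.

A distance is one measure, so how much bonding stands behind it? For what comes next, the charges are IAO charges and the bond orders are of Wiberg's kind, in the IAO basis, at B3LYP-D3(BJ)/def2-SVP. The bond order of C1-C8 at the transition state, 0.28, and that of N4-C9, 0.23, are about the same. C1-C8 stands at 28% of its change in bond order at the transition state, and N4-C9 stands at 22% of its change in bond order. The two new bonds show a synchronicity of 0.87 at the transition state. The blind forecast that C1-C8 would be further along than N4-C9 at the transition state has the numbers leaning in its favour: they put C1-C8 ahead, though not by enough on every measure for a firm call.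

Where on the path does this point lie? The transition state is early, and along the path the bonds change in one stage.

Which partner gives up electrons on the way there? Partner A has given up 0.10 e of charge at the transition state, and partner B has taken up 0.10 e of charge at the transition state. And the frontier orbitals? The gap from the HOMO of partner B to the LUMO of partner A at B3LYP-D3(BJ)/def2-SVP, 5.7 eV, is smaller than the gap from the HOMO of partner A to the LUMO of partner B at B3LYP-D3(BJ)/def2-SVP, 6.6 eV.

Only now comes the height, and any energy needs its terms stated. Here is the setting, unless another is named: electronic energy, ωB97M-V/def2-TZVP//B3LYP-D3(BJ)/def2-SVP, the gas phase, with a barrier measured from the complex of the two partners. Does the answer hang on the functional? Keeping the structures of the saddle point and of the minima on both sides as B3LYP-D3(BJ)/def2-SVP gave them, the barrier in electronic energy above the complex of the two partners in the gas phase is 15.7 kcal/mol at B3LYP-D3(BJ)/def2-SVP, 14.4 kcal/mol at B3LYP-D3(BJ)/6-31G(d), 15.9 kcal/mol at PBE0-D3(BJ)/def2-TZVP, 19.8 kcal/mol at ωB97X-D/def2-TZVP and 17.7 kcal/mol at ωB97M-V/def2-TZVP. The blind forecast of 15.0 kcal/mol for the barrier in electronic energy above the complex of the two partners at ωB97M-V/def2-TZVP//B3LYP-D3(BJ)/def2-SVP in the gas phase turned out 2.7 kcal/mol too low.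

Could the medium alter the picture? The barrier, counted from the complex of the two partners, moves by 0.8 kcal/mol on the way from the gas phase into the SMD (solvation model based on density) continuum model of acetonitrile, at B3LYP-D3(BJ)/def2-SVP, in electronic energy: the two values count as about the same.

Where does the step end? The path closes with a reaction energy of -56.0 kcal/mol between the minima at the two ends of the path, in electronic energy at ωB97M-V/def2-TZVP//B3LYP-D3(BJ)/def2-SVP in the gas phase.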